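Here is a ring that gives up two hydrogens from one carbon in a single step: how far, and which way, is the barrier of such a step corrected?

Begin with the drawing, `C1[C@H]2C[O:6][CH2:1][C@@H]12>>C1[C@H]2C[O+:6]=[C-:1][C@@H]12.[H][H]`: C1 is a methylene carbon that bears H1a and H1b and stands between O6 and a ring-fusion carbon. The steps classed with this one are steps that start from one molecule, taken from two public data sets and computed anew; they share one pattern of bonds with it: a hydrogen-hydrogen bond forms, two carbon-hydrogen bonds break and a carbon-oxygen single bond becomes a double bond. The class takes in which changing bonds share an atom and leaves out all else in a structure; in size the members go up to 8 non-hydrogen atoms.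

The reactant `C1[O:6][CH2:1][C@H]2C[C@@H]12` is one bicyclic ether: a five-membered ring of four carbons and O6 shares the bond between its two ring-fusion carbons with a three-membered carbon ring. O6 has a methylene carbon on each side, and the step takes its hydrogens from C1 alone. Each ring-fusion carbon bears one hydrogen, and the third carbon of the small ring is a methylene. The bonds C1-H1a and C1-H1b break, and the new bond H1a-H1b forms in the same step. O6-C1 rises to a double bond. At the saddle point C1, H1a and H1b form a three-membered ring, and O6 lies outside it. One reactant molecule gives two products, the ring compound `[C-:1]1=[O+:6]C[C@@H]2C[C@H]12` and dihydrogen `[H][H]`. What is new in the ring compound is at C1, which bears no hydrogen, has its double bond to O6 and carries a formal negative charge, while O6 carries a formal positive charge.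

Measured from the minimum at the reactant end of the path, the two barriers share one level, B3LYP-D3(BJ)/def2-SVP, which also gave geometries and harmonic frequencies; the gas counts as ideal, 1 atm, 298.15 K; in this class one molecule passes through the saddle point. Zero-point energy, thermal enthalpy and entropy all change on the way up; the first two changes, and minus the temperature times the third, make the electronic barrier a free energy of activation. In electronic energy the barrier is 84.1 kcal/mol, in free energy 77.3 kcal/mol: this step's correction comes to -6.8 kcal/mol. The entropy term alone comes to -0.2 kcal/mol: a single molecule keeps its translation and nearly all its rotation on the way to the saddle point. Four in five of 64 counted steps of the class show a correction from -7.2 kcal/mol to -6.1 kcal/mol, median -6.5 kcal/mol; this step's correction lies inside that range. For a further step of the class: its electronic barrier less 6.5 kcal/mol, margin 0.7 kcal/mol: enough in at least four of five counted steps. On this step the rule predicts 77.6 kcal/mol, the calculation finds 77.3 kcal/mol, 0.3 kcal/mol away, inside the margin.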